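`F[Si:2](F)(F)[CH2:1]/[CH:3]=[CH:8]/C1OCCO1`

Si2-C8 has to be made and Si2-C1 has to be broken in the step under discussion, `F[Si:2](F)(F)[CH2:1]/[CH:3]=[CH:8]/C1OCCO1>>F[Si:2](F)(F)[C@@H:8](C1OCCO1)[CH:3]=[CH2:1]`. The step drawn here, read from left to right, is a 1,3-silyl shift of an allylsilane. In the reactant, `F[Si:2](F)(F)[CH2:1]/[CH:3]=[CH:8]/C1OCCO1`, Si2 carries three fluorines and stands on the methylene carbon C1; C1 is joined to C3, and a double bond links C3 to C8. The ring of this molecule has five atoms, two of them oxygen. C8 bears that ring through the ring's carbon between the two oxygens. In the product, `[CH2:1]=[CH:3][C@H:8](C1OCCO1)[Si:2](F)(F)F`, Si2 stands on C8, and C1 has become the methylene end of a double bond. C1-C3 rises to a double bond, and C3-C8 drops to a single bond. The chain C1, C3, C8 stays linked on both sides of the arrow, C1 keeps two hydrogens, and C3 and C8 keep one each. In the product C8 has four different neighbours, Si2, C3, the ring carbon and a hydrogen, and the drawing gives it a defined configuration. The ring itself is drawn alike on both sides. What the drawings leave open is the energy along the way and the state of the two bonds to silicon.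

In what comes, energies are given in electronic energy at B3LYP-D3(BJ)/def2-SVP in the gas phase, unless something else is named, and a barrier is counted from the minimum at the reactant end of the path. Bond orders are Wiberg bond orders in the IAO basis. The atoms to watch along the path are Si2, C1 and C8. Once 1% of the stretch of the path in which the bonds change lies behind, the electronic energy at B3LYP-D3(BJ)/def2-SVP in the gas phase has come to 24.0 kcal/mol above the minimum at the reactant end of the path; Si2-C8 measures 2.75 Å (bond order 0.06), Si2-C1 measures 1.87 Å (0.79).

Where does the transition state lie? The transition state comes at 52% of the stretch of the path in which the bonds change. How high is that saddle point? The path carries a barrier in electronic energy above the minimum at the reactant end of the path at B3LYP-D3(BJ)/def2-SVP in the gas phase that comes to 44.8 kcal/mol. Beside it stands a barrier in electronic energy above the minimum at the reactant end of the path at ωB97M-V/def2-TZVP//B3LYP-D3(BJ)/def2-SVP in the gas phase that comes to 45.6 kcal/mol. And by bond order, what is the position of the transition state? The two forming and breaking bonds have made 49% of their change in bond order at the transition state, on average: by that measure (under 40% early, over 60% late) it is central; where it lies on the way, in per cent of the stretch, is another measure. The path has a single stage.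

The same three atoms, Si2, C8 and C1, are the ones to look at on the other side of the saddle point. Once 99% of the stretch of the path in which the bonds change lies behind, the electronic energy at B3LYP-D3(BJ)/def2-SVP in the gas phase has come to 20.8 kcal/mol above the minimum at the reactant end of the path; Si2-C8 measures 1.87 Å (bond order 0.76), Si2-C1 measures 2.69 Å (0.08). The path goes on beyond the point at 99% of that stretch: the energy there is still 22.1 kcal/mol above the minimum at the product end of the path. The step has a -1.3 kcal/mol reaction energy in electronic energy between the minima at the two ends of the path at B3LYP-D3(BJ)/def2-SVP in the gas phase.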